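`[H]/N=C1/[C-:5](C)[CH2:4][N+:7]1=[CH2:3]`

A methyl group and a formal negative charge sit on C5, a formal positive charge and a doubly bonded methylene end C3 sit on N7, and the methylene C4 links C5 to N7 in the step `[H]/N=C1/[C-:5](C)[CH2:4][N+:7]1=[CH2:3]>>[H]/N=C(/[C:5](C)=[CH2:4])[N:7]=[CH2:3]`. The steps classed with this one are steps that start from one molecule, taken from a public data set and computed anew; they share one pattern of bonds with it: a carbon-nitrogen bond breaks and a carbon-carbon single bond becomes a double bond. Of a structure only the changing bonds, and which of them have an atom in common, decide on membership; 10 non-hydrogen atoms is the largest member's size. The reactant is a four-membered ring of one nitrogen and three carbons, neutral overall. The fourth ring member, bonded to both C5 and N7, is a carbon that bears an imino group outside the ring. The two formal charges stand on ring atoms that are not bonded to each other. C5 has no hydrogen, and its three neighbours are the methyl carbon, C4 and the imino carbon. N7 has no hydrogen either, and its neighbours are C4, the imino carbon and C3. C3 bears two hydrogens and stands outside the ring. Of the four ring bonds, C4-N7 is the one that breaks, and the ring opens. C5-C4 rises to a double bond. The product is an uncharged open chain in which the imino carbon is joined to an isopropenyl unit through C5, with C4 as its terminal methylene, and to N7, the nitrogen of an imine that ends in C3. B3LYP-D3(BJ)/def2-SVP for energies, geometries and harmonic frequencies alike, an ideal gas at 298.15 K and 1 atm; in this class one molecule passes through the saddle point, and barriers count from the minimum at the reactant end of the path. From electronic to Gibbs free energy a barrier adds three changes: zero-point energy, thermal enthalpy, and entropy times minus the temperature. This step's barrier: 13.8 kcal/mol in electronic energy, 13.3 kcal/mol in free energy; the correction is -0.5 kcal/mol. 74 of this class's steps give a median correction of -1.0 kcal/mol; their middle four fifths span -1.6 kcal/mol to -0.5 kcal/mol; the step told here lies at the upper end of that range. Taking 1.0 kcal/mol off the electronic barrier of each of these steps gave the one in free energy to within 0.6 kcal/mol in at least four cases in five: the margin to keep. Applied here the rule yields 12.8 kcal/mol, the calculation 13.3 kcal/mol; that leaves 0.5 kcal/mol, which is inside the margin.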